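`FC(F)(F)c1cccc([CH2:3][C:9][Cl:4])c1`

Where between C3 and C9 does H3 sit at the transition state, and what does the trip cost? The step as drawn: `FC(F)(F)c1cccc([CH2:3][C:9][Cl:4])c1>>FC(F)(F)c1cccc(/[CH:3]=[CH:9]\[Cl:4])c1`. As drawn, from left to right, this step is a 1,2-shift of hydrogen in a singlet carbene.

Reading the structures: C3 is a methylene carbon attached to the benzene ring, and the trifluoromethyl group stands meta to it on that ring. C9 is its neighbour, bonded to C3 and Cl4 and holding no hydrogen on the left side. On the right side, C9 holds the former H3 and C3 keeps its other hydrogen. So H3-C9 forms, H3-C3 breaks, and C3-C9 rises to a double bond. C9-Cl4 is drawn single on both sides.

Open questions for these notes: how long are the two bonds to H3 at the transition state, how far has each one changed, which carbon takes on negative charge, how high is the barrier, and where does the step end?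

Lengths come first. The reactant end of the path has H3-C3 measuring 1.11 Å at the reactant end of the path, and the product end has H3-C9 measuring 1.09 Å at the product end of the path. Between these two ends, the calculation finds 1.38 Å for H3-C9 and 1.28 Å for H3-C3 at the transition state.

To say how far each bond has come, I need the convention: the bond orders are of Wiberg's kind, in the IAO basis and the charges are IAO charges, at B3LYP-D3(BJ)/def2-SVP. The two bonds to H3 appear as H3-C9 with a bond order of 0.39 at the transition state and H3-C3 with a bond order of 0.50. H3-C9 stands at 39% of its change in bond order, and H3-C3 stands at 43% of its change in bond order. The two forming and breaking bonds have made 41% of their change in bond order on average. This is a central transition state. The path has a single stage.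

What about the two bonds on the carbon skeleton? The optimised structure has C3-C9 with a bond order of 1.40 at the transition state, beside C9-Cl4 with a bond order of 1.11.

Which carbon takes on negative charge as H3 crosses over? C3 starts from a charge of -0.27 e on C3 at the reactant end of the path and stands at a charge of -0.16 e on C3 at the transition state. C9 starts from a charge of -0.15 e on C9 at the reactant end of the path and stands at a charge of -0.26 e on C9 at the transition state. H3 itself starts from a charge of 0.19 e on H3 at the reactant end of the path and stands at a charge of 0.25 e on H3 at the transition state.

What does the motion across the saddle look like? The structure has a single imaginary frequency of 1090i cm-1, and of the stretching of the two forming and breaking bonds in the imaginary mode, H3-C9 makes up 62%.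

Now the energies: unless something else is named, an energy here is a free energy (harmonic, 1 M) at ωB97M-V/def2-TZVP on geometries from B3LYP-D3(BJ)/def2-SVP in the gas phase, and a barrier is counted from the reactant at its lowest located minimum. The climb comes out as a barrier of 10.2 kcal/mol in free energy (harmonic, 1 M) above the reactant at its lowest located minimum at ωB97M-V/def2-TZVP//B3LYP-D3(BJ)/def2-SVP in the gas phase. The remaining item on my list is where the step ends, and the calculation puts that at a reaction energy of -55.9 kcal/mol in free energy (harmonic, 1 M) between the separate, relaxed molecules of the two sides at ωB97M-V/def2-TZVP//B3LYP-D3(BJ)/def2-SVP in the gas phase.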